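Bonds to make and break in `CC(=O)O[C:1]1=[CH:4][CH:2]=[CH:3][S:8][C:9]1(C)C>>CC(=O)O[C:1](/[CH:4]=[CH:2]\[CH:3]=[S:8])=[C:9](C)C`: S8-C9 is the one that breaks, and none forms. As drawn, from left to right, this step is a six-electron ring opening of a 2H-thiopyran, in which the bond from sulfur to the saturated ring carbon breaks, to an open-chain thiocarbonyl compound with a cis middle double bond. The reactant is a six-membered ring of C1, C4, C2, C3, S8 and C9, with double bonds drawn at C1-C4 and C2-C3. Sulfur is the one heteroatom in the ring and carries just its two ring neighbours, C3 and C9. C9 is the saturated ring carbon: it bears two methyl groups and is bonded to C1. C1 bears the acetoxy group through its ester oxygen, and C4, C2 and C3 each carry one hydrogen. Breaking S8-C9 opens the ring to a chain running S8, C3, C2, C4, C1, C9, with sulfur at one end and the dimethyl carbon at the other. C1-C4 drops to a single bond, and C2-C3 drops to a single bond. S8-C3 rises to a double bond, the new thiocarbonyl group. C4-C2 rises to a double bond. C9-C1 rises to a double bond, which makes C9 the dimethyl end of an alkene whose other carbon, C1, bears the acetoxy group. Geometries from B3LYP-D3(BJ)/def2-SVP; on them electronic energies in the gas phase, barriers from the reactant at its lowest located minimum. This step's barrier is 23.5 kcal/mol at B3LYP-D3(BJ)/def2-SVP and 23.4 kcal/mol at B3LYP-D3(BJ)/def2-TZVP: it moves by -0.1 kcal/mol. The moves of 290 steps computed alike in its class have the median +0.3 kcal/mol; the middle eight tenths reach from +0.1 kcal/mol to +0.7 kcal/mol: this step lies under the lower end of that span. Little comes from the class's median move, +0.3 kcal/mol, so look to the allowance; on a next step computed alike the B3LYP-D3(BJ)/def2-SVP barrier and the class's median together estimate the barrier that B3LYP-D3(BJ)/def2-TZVP would give, allowance 0.4 kcal/mol: it held in eight of ten or more of these steps. On this step itself the barrier at B3LYP-D3(BJ)/def2-SVP lies 0.1 kcal/mol from the one at B3LYP-D3(BJ)/def2-TZVP; the median added brings it to 23.8 kcal/mol, 0.4 kcal/mol away: within the allowance; here the barrier at B3LYP-D3(BJ)/def2-SVP taken as it is lies nearer than the sum; that allowance is the span's longer side from the median: a step can lie beyond the end nearer the median and within the allowance. This step is itself among the 290 steps counted. This step's barrier is better taken from ωB97M-V/def2-TZVP, which on the same geometries gives 31.6 kcal/mol.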